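How does this sulfine join the alkene, and which of the new bonds comes first?

Let us take it slowly and start at the reactant end of the path, with the structures as drawn: `CC(=O)[C:9](C(C)=O)=[S+:2][O-:3].CS[CH:5]=[CH2:8]>>CS[C@H:5]1[O:3][S:2][C:9](C(C)=O)(C(C)=O)[CH2:8]1`. The step drawn here, read from left to right, is a 1,3-dipolar cycloaddition of a sulfine (a thiocarbonyl oxide) to an alkene.

Read the left-hand side atom by atom. In the sulfine, C9 carries two acetyl groups and a double bond to S2. S2 bears the formal positive charge and is joined to O3, which bears the formal negative charge. In the alkene, C5 carries the methylthio group and is double-bonded to C8, the methylene end.

Now read the right-hand side. A ring of five atoms stands there, and going round it you meet C5, O3, S2, C9 and C8. Two bonds form, C9-C8 and O3-C5. C9-S2 drops to a single bond, and C8-C5 drops to a single bond. The formal charges on S2 and O3 are gone from the drawing, while the two acetyl groups stay on C9 and the methylthio group stays on C5.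

That leaves what the drawing cannot tell us: the order of the two new bonds, the place of the transition state and the height of the climb. Two conventions come next. What follows is electronic energy at B3LYP-D3(BJ)/def2-SVP in the gas phase, with each barrier counted from the complex of the two partners, wherever nothing else is named. Bond orders are Wiberg bond orders in the IAO basis and charges are IAO charges.

Do C9-C8 and O3-C5 change together or one after the other? Along the path C9-C8 changes before O3-C5. The path runs in two stages through a single transition state, with no minimum between them.

Where on the way does the transition state lie? 26% of the stretch of the path in which the bonds change lies before the transition state. Take C9-C8 and O3-C5 at that place: the point at 26% of the stretch of the path in which the bonds change has an electronic energy at B3LYP-D3(BJ)/def2-SVP in the gas phase of 15.5 kcal/mol above the complex of the two partners, with 1.96 Å for C9-C8 (bond order 0.52), 3.03 Å for O3-C5 (0.12).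

Which of the two has come further there? At the transition state, C9-C8 is further along than O3-C5.

How far along are the forming bonds at that place? At the transition state the two forming bonds stand, on average, at 32% of their change in bond order; under 40% counts as early and over 60% as late, so it is early; the per cent of the stretch measures something else, the place on the way.

How high is the transition state? The calculation gives a barrier of 15.5 kcal/mol at B3LYP-D3(BJ)/def2-SVP in the gas phase, in electronic energy, above the complex of the two partners, and alongside it stands a barrier of 18.3 kcal/mol at ωB97M-V/def2-TZVP//B3LYP-D3(BJ)/def2-SVP in the gas phase, in electronic energy, above the complex of the two partners.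

Now O3 and C5 are the atoms to watch, joined by the second new bond.

Where does each new bond reach half of its change? C9-C8 reaches half of its change at 25% of the stretch of the path in which the bonds change, and O3-C5 reaches half of its change at 78% of that stretch.

Stay with C9-C8 and O3-C5 once more: the point at 76% of the stretch of the path in which the bonds change has an electronic energy at B3LYP-D3(BJ)/def2-SVP in the gas phase of 6.9 kcal/mol above the complex of the two partners, with 1.59 Å for C9-C8 (bond order 0.90), 2.16 Å for O3-C5 (0.44). From the point at 76% of that stretch the energy has 35.0 kcal/mol yet to fall to the minimum at the product end of the path. The step as drawn has a reaction energy of -28.1 kcal/mol at B3LYP-D3(BJ)/def2-SVP in the gas phase, in electronic energy, between the minima at the two ends of the path.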